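The bonds to make and to break, named by atom label, all lie in `[CH2:2]=[N+:5]=[N-:1].CC[C:7](C)=[S:6]>>CC[C@@:7]1(C)[N:1]=[N:5][CH2:2][S:6]1`. As drawn, from left to right, this step is a 1,3-dipolar cycloaddition of a diazo compound to a thiocarbonyl group. C2-S6 and N1-C7 are the two bonds to make. Nothing comes apart completely: no fragment leaves, and every atom of the two starting molecules ends up in the one product. What has to give is one bond out of each of two double bonds. C2-N5 drops to a single bond, and S6-C7 drops to a single bond.

The left-hand molecule is diazomethane, a chain of three heavy atoms, with C2, N5 and N1 in a row. C2 is a bare methylene end, carrying two hydrogens and nothing else beyond N5. N5, in the middle, carries the formal plus charge, and N1, at the other end, carries the formal minus charge. The right-hand molecule is a thiocarbonyl compound, with S6 doubly bonded to C7. C7 carries a methyl group and an ethyl group, and S6 is bonded to C7 alone. Neither molecule has another functional group. The two ends of the diazo chain each find one atom of the thiocarbonyl group: C2 pairs with S6, and N1 pairs with C7.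

The product is a five-membered ring of C7, N1, N5, C2 and S6, and the formal charges are gone. C7 now bears four different groups, methyl, ethyl, N1 and S6, and is drawn with one definite configuration. C2 is a methylene group between N5 and S6.

On geometries from B3LYP-D3(BJ)/def2-SVP throughout: electronic energies in the gas phase, with barriers from the separated molecules. This step's barrier is 2.7 kcal/mol at B3LYP-D3(BJ)/def2-SVP and 5.0 kcal/mol at B3LYP-D3(BJ)/def2-TZVP: it moves by +2.3 kcal/mol. In its class, 34 steps computed alike, the same change comes to +3.1 kcal/mol in the median and to between +2.2 kcal/mol and +4.0 kcal/mol in eight of ten: this step lies inside that span. Add the class's median to a barrier at B3LYP-D3(BJ)/def2-SVP: in eight of ten or more of these steps the sum lay within 0.9 kcal/mol of the barrier at B3LYP-D3(BJ)/def2-TZVP; on a next step of the class allow for as much. For this step the sum is 5.8 kcal/mol and the barrier at B3LYP-D3(BJ)/def2-TZVP 5.0 kcal/mol: 0.8 kcal/mol apart, within the allowance; taken as it is, the barrier at B3LYP-D3(BJ)/def2-SVP misses that at B3LYP-D3(BJ)/def2-TZVP by 2.3 kcal/mol; this step is itself among the 34 steps counted.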